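`C/[N:8]=[CH:2]/[O:1][C:5](C)=O>>C[N:8]([CH:2]=[O:1])[C:5](C)=O`

`CC(C)/[N:8]=[CH:2]/[O:1][C:5](C)=O>>CC(C)[N:8]([C:5](C)=O)[CH:2]=[O:1]`

The two reactions shown share their class: either one, taken from left to right as drawn, is a Mumm rearrangement.

One group separates the two reactions: the methyl member has a methyl group on N8 where the isopropyl member has an isopropyl group. On the left-hand side of each member stands an open chain in which N8 is double-bonded to C2, and C2 carries one hydrogen and O1, with O1 bonded to the acetyl carbon C5. On the right-hand side stands one molecule in which N8 bears three single bonds: to its group, to C2 of a formyl group and to C5 of an acetyl group. In both reactions the N8-C5 bond forms and the O1-C5 bond breaks; C2-O1 rises to a double bond, and C2-N8 drops to a single bond. On each side the changed group sits on N8, an atom whose bonds change.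

Either member's reaction energy is a difference between the reactant and the product, each at its lowest located minimum: right-hand side less left-hand side; the reaction energies compared are electronic ones, for the gas phase; lower means more negative or less positive, and a lower member is named only where the two differ by more than 1.0 kcal/mol; the same structures, those optimised at B3LYP-D3(BJ)/def2-SVP, are used at both levels.

The reaction energies at B3LYP/def2-SVP are -20.4 kcal/mol (the methyl member) and -13.3 kcal/mol (the isopropyl member): the methyl member is lower in reaction energy by 7.1 kcal/mol.

At B3LYP-D3(BJ)/def2-SVP the reaction energy of the methyl member is -22.1 kcal/mol and that of the isopropyl member -16.6 kcal/mol; the difference comes to 5.5 kcal/mol, and the lower value belongs to the methyl member.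

The difference, the isopropyl member's reaction energy less the methyl member's, is itself a reaction energy: that of a formal exchange, the isopropyl member's reaction run forwards and the methyl member's run backwards.

The methyl member's reaction energy shifts by -1.7 kcal/mol between B3LYP/def2-SVP and B3LYP-D3(BJ)/def2-SVP; the isopropyl member's shifts by -3.3 kcal/mol; with its sign, the difference is +7.1 kcal/mol before and +5.5 kcal/mol after the change, 1.6 kcal/mol apart.

The count for this class covers 136 pairs built from 109 reactions: one reaction energy shifts by 2.5 kcal/mol and a pair's difference by 0.8 kcal/mol (median sizes); in eight pairs out of ten the difference changes by 1.3 kcal/mol at most; a lower member can be named at B3LYP/def2-SVP in 104 pairs: at B3LYP-D3(BJ)/def2-SVP the same member is lower in 93, the other in none, and the call is too close in 11; this pair was itself counted.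

On a further pair from this class, the difference at B3LYP/def2-SVP is kept as the estimate at B3LYP-D3(BJ)/def2-SVP, with 1.3 kcal/mol either way covering eight cases out of ten; of the 104 ranked pairs the ranking survives in 93; one reaction energy alone shifts by 2.5 kcal/mol in the median, at least double the 0.8 kcal/mol of a difference; what is measured is the change of level, not the error of either level.

For this pair the rule is off by 1.6 kcal/mol, a miss outside the 1.3 kcal/mol that covers eight pairs in ten; and the methyl member keeps the lower reaction energy from B3LYP/def2-SVP to B3LYP-D3(BJ)/def2-SVP.

How often such an estimate holds was counted on some computed cases of the class; for further cases it may hold less often.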